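`[CH:5]#[N+:7][O-:8].c1ccc([C:3](c2ccccc2)=[S:2])cc1`

The single change between the two reactions stands on C5: the hydrogen of `C#[N+][O-]` is replaced by the chlorine of `[O-][N+]#CCl`, and the other molecule, `S=C(c1ccccc1)c1ccccc1`, is the same in both. The hydrogen member is drawn as `[CH:5]#[N+:7][O-:8].c1ccc([C:3](c2ccccc2)=[S:2])cc1>>c1ccc([C:3]2(c3ccccc3)[O:8][N:7]=[CH:5][S:2]2)cc1`. The chloro member runs along the same atoms and ends in `Cl[C:5]1=[N:7][O:8][C:3](c2ccccc2)(c2ccccc2)[S:2]1`, with the chlorine still on C5. In both, two bonds form, C5-S2 and O8-C3, while S2-C3 drops to a single bond and C5-N7 drops from a triple to a double bond. N7 stands between C5 and O8 throughout, and the drawn product ring holds five atoms: C5, S2, C3, O8 and N7. The varied group sits directly on a reacting atom: C5 gains its new bond to S2. O8, at the other end of the chain through N7, lies two bonds away from C5.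

What does this one replacement do to the barrier? How long is each new bond at the transition state, and how far has each come there? What follows is electronic energy at ωB97M-V/def2-TZVP on geometries from B3LYP-D3(BJ)/def2-SVP in the gas phase, with each barrier counted from the separated molecules, wherever nothing else is named. In the calculation, from the hydrogen member to the chloro member the barrier in electronic energy above the separated molecules at ωB97M-V/def2-TZVP//B3LYP-D3(BJ)/def2-SVP in the gas phase goes down by 4.6 kcal/mol, from 7.6 kcal/mol to 3.0 kcal/mol.

The bond to take up next is C5-S2, on the atom that carries the group. In the optimised structures, C5-S2 at the transition state of the chloro member, 2.42 Å, is longer than that bond at the transition state of the hydrogen member, 2.33 Å. How far has this bond come? Bond orders are Wiberg bond orders in the IAO basis, at B3LYP-D3(BJ)/def2-SVP. On that measure, the share of its change in bond order that C5-S2 has made at the transition state of the hydrogen member, 32%, is larger than that at the transition state of the chloro member, 26%. Then comes O8-C3, the other new bond. Here the calculation has it that O8-C3 at the transition state of the hydrogen member, 2.66 Å, is shorter than that bond at the transition state of the chloro member, 2.76 Å. In bond order, the share of its change in bond order that O8-C3 has made at the transition state of the hydrogen member, 14%, and that at the transition state of the chloro member, 10%, are about the same.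

Within each member, which of the two new bonds has come further? C5-S2 is further along than O8-C3 at the transition state of the hydrogen member, and at the transition state of the chloro member, C5-S2 is further along than O8-C3. Along the path as a whole, the transition state is early in both members.

Where does each step end? For the finished rings, the reaction energy in electronic energy between the separate, relaxed molecules of the two sides at ωB97M-V/def2-TZVP//B3LYP-D3(BJ)/def2-SVP in the gas phase for the hydrogen member, -41.8 kcal/mol, is higher than that for the chloro member, -51.7 kcal/mol. A second pair of barriers stands beside the first: the barrier in electronic energy above the separated molecules at B3LYP-D3(BJ)/def2-SVP in the gas phase for the chloro member, -3.1 kcal/mol, is lower than that for the hydrogen member, 1.9 kcal/mol.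

Does the C5-S2 distance at the transition state go along with the barrier here? In this pair the lower barrier in electronic energy above the separated molecules at ωB97M-V/def2-TZVP//B3LYP-D3(BJ)/def2-SVP in the gas phase goes with the longer C5-S2 distance at the transition state.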